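`C=C(c1cccc(C(F)(F)F)c1)/[CH:6]=[CH:7]\[CH:8]=[CH:3]/[CH3:2]>>C=C(c1cccc(C(F)(F)F)c1)[CH2:6]/[CH:7]=[CH:8]\[CH:3]=[CH2:2]`

`C=C(C(=O)OC)/[CH:6]=[CH:7]\[CH:8]=[CH:3]/[CH3:2]>>C=C(C(=O)OC)[CH2:6]/[CH:7]=[CH:8]\[CH:3]=[CH2:2]`

The two reactions shown share their class: either one, taken from left to right as drawn, is a [1,5]-sigmatropic hydrogen shift.

The 3-(trifluoromethyl)phenyl member and the methoxycarbonyl member share one open carbon chain, with the same labels on the same atoms. On the left-hand side of each reaction, that chain ends in a methyl group at C2, and H2 is one of its three hydrogens. On the right-hand side stands an isomer of the starting chain: C2 is a methylene end, and C6 is a methylene inside the chain, with the former H2 as one of its two hydrogens. Between the two sides, H2-C6 forms and H2-C2 breaks. C2-C3 and C8-C7 rise to double bonds, and C3-C8 and C6-C7 drop to single bonds. The one group that changes hangs on an unlabelled carbon, which is bonded to C6 and has a double bond to an unlabelled methylene end. In the 3-(trifluoromethyl)phenyl member this group is a benzene ring, attached through a ring carbon and carrying a trifluoromethyl group at a meta position. In the methoxycarbonyl member it is a methyl ester, attached through its carbonyl carbon. On both sides of both reactions, the group stands on no atom whose bonds change. The carbon that holds it is next to C6, at the end of the labelled stretch opposite C2.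

Structures are not part of the comparison: reactants and products are those optimised at B3LYP-D3(BJ)/def2-SVP for both levels; a reaction energy is, for both members, the difference between the reactant and the product, each at its lowest located minimum, left-hand side subtracted from right-hand side; what is compared throughout is the electronic reaction energy in the gas phase; a difference of 1.0 kcal/mol or less is too close to call; above that, the lower reaction energy is the more negative or less positive one.

The 3-(trifluoromethyl)phenyl member's reaction energy at B3LYP/def2-SVP amounts to 5.1 kcal/mol, the methoxycarbonyl member's to 4.1 kcal/mol: a difference of 1.0 kcal/mol, too close to call.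

The 3-(trifluoromethyl)phenyl member has a reaction energy of 4.2 kcal/mol at B3LYP-D3(BJ)/def2-SVP, the methoxycarbonyl member one of 2.8 kcal/mol; the methoxycarbonyl member's reaction energy is the lower of the two, by 1.4 kcal/mol.

On paper, the methoxycarbonyl member's reaction forwards and the 3-(trifluoromethyl)phenyl member's backwards add up to an exchange, whose energy is the methoxycarbonyl member's reaction energy less the 3-(trifluoromethyl)phenyl member's.

On going from B3LYP/def2-SVP to B3LYP-D3(BJ)/def2-SVP the reaction energy of the 3-(trifluoromethyl)phenyl member shifts by -0.9 kcal/mol, the one of the methoxycarbonyl member by -1.3 kcal/mol; the difference was -1.0 kcal/mol and becomes -1.4 kcal/mol: a change of 0.4 kcal/mol.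

For this class the count runs over 146 pairs, which draw on 105 reactions: the median shift of a reaction energy is 0.6 kcal/mol in size, the median change of a difference 0.4 kcal/mol; eight in ten differences change by 0.8 kcal/mol or less; a lower member is named at B3LYP/def2-SVP in 77 pairs; at B3LYP-D3(BJ)/def2-SVP that member stays lower in 68, gives way in none, and the call is too close in 9; this pair was itself counted.

On a further pair from this class, take the difference as it stands at B3LYP/def2-SVP and use that value at B3LYP-D3(BJ)/def2-SVP: eight pairs out of ten stay within 0.8 kcal/mol; the lower member stays the lower in 68 of 77 pairs that can be ranked; single reaction energies are shifted more, but less than twice as much: 0.6 kcal/mol against 0.4 kcal/mol in the median; whether either level is right in itself, these counts do not say.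

In this pair the difference changes by 0.4 kcal/mol, within the rule's 0.8 kcal/mol; at B3LYP/def2-SVP no lower member can be named, while at B3LYP-D3(BJ)/def2-SVP the methoxycarbonyl member lies lower.

How often such an estimate holds was counted on some computed cases of the class; for further cases it may hold less often.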